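`CC[N+:3](=[CH2:5])[O-:2].FC(F)[C:6]#[CH:1]>>CC[N:3]1[CH2:5][C:6](C(F)F)=[CH:1][O:2]1`

`CC[N+:3](=[CH2:5])[O-:2].Clc1cccc([C:6]#[CH:1])c1>>CC[N:3]1[CH2:5][C:6](c2cccc(Cl)c2)=[CH:1][O:2]1`

The two reactions shown share their class: either one, taken from left to right as drawn, is a 1,3-dipolar cycloaddition of a nitrone to an alkyne.

Single change first: the group on C6 is difluoromethyl in the difluoromethyl member and 3-chlorophenyl in the 3-chlorophenyl member. Left-hand side, both members: the nitrone, with an ethyl group on N3, C5 double-bonded to N3, a formal plus charge on N3 and a formal minus charge on O2. Beside it stands a terminal alkyne, with C6 triple-bonded to C1 and a hydrogen on C1. Right-hand side, both members: one neutral molecule, a five-membered ring running N3, C5, C6, C1, O2 and back to N3. Two bonds are new there: C5-C6 forms and O2-C1 forms. C5-N3 drops to a single bond, C6-C1 is drawn as a double bond, and the two formal charges are gone. The varied group stands directly on C6, an atom whose bonds change, on both sides: on the alkyne carbon at the left, on the ring carbon at the right. In the difluoromethyl member, the carbon bearing the two fluorines is the atom attached to C6. In the 3-chlorophenyl member, a phenyl ring carbon is attached to C6, and the chlorine stands further off, meta to that carbon.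

Only the medium changes; the reaction energies stay electronic and at B3LYP-D3(BJ)/def2-SVP; for both members the reaction energy is taken between the separate, relaxed molecules of the two sides, right-hand side less left-hand side; lower means more negative or less positive, and a lower member is named only where the two differ by more than 1.0 kcal/mol; reactants and products keep their gas-phase structures, and the solvent model is applied to these in a single-point calculation.

The difluoromethyl member's reaction energy in the gas phase amounts to -56.0 kcal/mol, the 3-chlorophenyl member's to -50.6 kcal/mol; the difluoromethyl member's reaction energy is the lower of the two, by 5.4 kcal/mol.

In a conductor-like polarizable continuum model of acetonitrile the reaction energy of the difluoromethyl member is -51.8 kcal/mol and that of the 3-chlorophenyl member -46.3 kcal/mol; the difference comes to 5.5 kcal/mol, and the lower value belongs to the difluoromethyl member.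

On paper, the 3-chlorophenyl member's reaction forwards and the difluoromethyl member's backwards add up to an exchange, whose energy is the 3-chlorophenyl member's reaction energy less the difluoromethyl member's.

Putting the conductor-like model of acetonitrile in place of the gas phase shifts the difluoromethyl member's reaction energy by +4.2 kcal/mol and the 3-chlorophenyl member's by +4.3 kcal/mol; that takes the difference from +5.4 kcal/mol to +5.5 kcal/mol: a change of 0.1 kcal/mol.

Within the class (301 counted pairs from 307 reactions), the median sizes are 5.4 kcal/mol for the shift of a reaction energy and 0.4 kcal/mol for the change of a difference; in eight pairs out of ten the change stays at 1.0 kcal/mol or less; 193 pairs can be ranked in the gas phase, and in the conductor-like model of acetonitrile the ranking is unchanged in 174, reversed in none and lost, as too close, in 19; this pair is part of that count.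

Looking ahead to the next pair of this class, estimate the difference in the conductor-like model of acetonitrile by the one in the gas phase; eight times out of ten the two lie within 1.0 kcal/mol; the lower member stays the lower in 174 of 193 pairs that can be ranked; for a single reaction energy the median shift is 5.4 kcal/mol, two times the difference's 0.4 kcal/mol or more; the counts compare one setting with the other and give no verdict on the continuum model.

Held against that rule, this pair's difference changes by 0.1 kcal/mol, within the rule's 1.0 kcal/mol; the difluoromethyl member stays the lower member, in the gas phase and in the conductor-like model of acetonitrile.

How often such an estimate holds was counted on some computed cases of the class; for further cases it may hold less often.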